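In `O=[C:4]1[CH2:8][C:7](Cl)=[C:6](C(F)(F)F)[CH2:2][O:3]1>>O=[C:4]=[O:3].FC(F)(F)[C:6]([C:7](Cl)=[CH2:8])=[CH2:2]` two bonds have to break, C8-C4 and C2-O3, and no bond forms between atoms that were apart. The step drawn here, read from left to right, is a retro-hetero-Diels-Alder loss of carbon dioxide from a 3,6-dihydro-2-pyranone to a diene. The reactant is a six-membered ring of five carbons and one oxygen, O3, with its atoms in the order C4, C8, C7, C6, C2, O3. C4 is the carbonyl carbon: it carries a doubly bonded oxygen outside the ring and a single bond to O3. C8 and C2 are methylene carbons. The one carbon-carbon double bond of the ring is C7-C6, with chlorine on C7 and the trifluoromethyl group on C6. As the drawing has it, C8-C7 rises to a double bond, and C6-C2 rises to a double bond. C7-C6 drops to a single bond. O3-C4 rises to a double bond, and C4 then carries two doubly bonded oxygens: that is the carbon dioxide molecule. The other product is a diene with its four carbons in the order C8, C7, C6, C2, and the two methylene carbons are its ends. The barriers told here are electronic energies, all at B3LYP-D3(BJ)/def2-SVP; a solvent model enters by single points alone, on the geometries optimised in the gas phase; a barrier is counted from the reactant at its lowest located minimum. This step's barrier stands at 38.4 kcal/mol in a conductor-like polarizable continuum model of acetonitrile and at 39.1 kcal/mol in the SMD (solvation model based on density) continuum model of acetonitrile; the shift with the change of model is +0.7 kcal/mol. In the class as counted, 493 steps, this change of model moves the barrier by +0.7 kcal/mol in the median; +0.3 kcal/mol to +1.1 kcal/mol covers eight of ten steps; this step is one of the counted; it lies within that span. As for a further step of this class, its barrier in the conductor-like model of acetonitrile plus 0.7 kcal/mol stands for the one in the SMD model of acetonitrile, in most cases within 0.4 kcal/mol, the span's greatest distance from the median; what the margin covers is the shift's spread among the counted steps, not a model's error; at 0.4 kcal/mol the margin is over half of the median's 0.7 kcal/mol: the rule says which way the barrier shifts rather than how far. Put to this step, the rule gives 38.4 kcal/mol plus 0.7 kcal/mol, or 39.1 kcal/mol: to the tenth the barrier computed in the SMD model of acetonitrile; with nothing added the gap would be 0.7 kcal/mol.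

How often such an estimate holds was counted on some computed cases of the class; for further cases it may hold less often.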